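`O=[C:2]([OH:1])[C:9](O)(O)O`

The ring to hold in mind has four atoms at the saddle point, C9, C2, O1 and H1, and it belongs to this step: `O=[C:2]([OH:1])[C:9](O)(O)O>>O[CH:9](O)O.O=[C:2]=[O:1]`. This step is classed by the bonds that change in it: a carbon-hydrogen bond forms, a carbon-carbon bond breaks, a hydrogen-oxygen bond breaks and a carbon-oxygen single bond becomes a double bond; the other members are steps that start from one molecule, taken from two public data sets and computed anew, that share this pattern. The class takes in which changing bonds share an atom and leaves out all else in a structure; in size the members go up to 10 non-hydrogen atoms.

The reactant `O=[C:2]([OH:1])[C:9](O)(O)O` is a single molecule with two carbon centres joined by C9-C2. C2 is the carbon of a carboxylic acid group: it carries a doubly bonded oxygen, which has no label in the drawing, and the hydroxyl oxygen O1, and O1 bears H1. C9 carries three hydroxyl groups and has no hydrogen in the drawing. Its four single bonds are the three to oxygen and the one to C2. H1 is the one hydrogen among the reacting atoms, and it comes from the acid group. In the step, C9-C2 breaks and O1-H1 breaks. C9-H1 forms, and C2-O1 rises to a double bond. Two molecules stand at the product end. One is methanetriol `O[CH:9](O)O`, where C9 now bears the former H1 in the place that C2 held. The other is carbon dioxide `O=[C:2]=[O:1]`, where C2 is doubly bonded to O1 and to the unlabelled oxygen.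

One level throughout, B3LYP-D3(BJ)/def2-SVP, gas phase, geometries and harmonic frequencies included; in this class one molecule passes through the saddle point; each barrier is taken from the minimum at the reactant end of the path. A barrier with zero-point energy is the electronic barrier plus the change in the energy that vibrations retain at absolute zero. This step's barrier goes from 76.5 kcal/mol in electronic energy to 71.6 kcal/mol with zero-point energy: by -4.9 kcal/mol. 191 steps counted for the class: a median correction of -4.9 kcal/mol, four in five between -5.7 kcal/mol and -3.9 kcal/mol; this step's correction lies inside that range. The rule to carry over: electronic barrier less 4.9 kcal/mol gives the barrier with zero-point energy, within 1.0 kcal/mol for at least four in five counted steps. On this step the rule predicts 71.6 kcal/mol, the calculation finds 71.6 kcal/mol, 0.0 kcal/mol away, inside the margin.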